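`O=[C:3]([CH:6]=[N+:8]=[N-:2])[CH2:1]CC(F)F`

A single step carries the reactant to its two products: C1-C6 forms, C1-C3 breaks and C6-N8 breaks. In the same step C3-C6 rises to a double bond, and N8-N2, a double bond as drawn in the reactant, becomes the triple bond of dinitrogen. With its atoms labelled, the whole reaction is `O=[C:3]([CH:6]=[N+:8]=[N-:2])[CH2:1]CC(F)F>>[N:2]#[N:8].O=[C:3]=[CH:6][CH2:1]CC(F)F`.

The reactant, `[N-]=[N+]=CC(=O)CCC(F)F`, is an open-chain ketone, labelled in full as `O=[C:3]([CH:6]=[N+:8]=[N-:2])[CH2:1]CC(F)F`. Its carbonyl carbon, C3, has three neighbours: the oxygen, the diazo carbon C6 and the methylene carbon C1. C6 carries one hydrogen and the diazo group, whose inner nitrogen N8 bears a formal positive charge and whose terminal nitrogen N2 bears a formal negative charge. C1 carries two hydrogens and the rest of the chain: a second methylene group, and then a difluoromethyl group at the chain's end. Both fluorines therefore stand on a carbon that is separated from C1 by that second methylene group, and neither stands on a reacting atom.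

Two molecules leave the step. One is dinitrogen, `[N:2]#[N:8]`, made up of N8 and N2, and it carries no formal charges. The other is the ketene `O=[C:3]=[CH:6][CH2:1]CC(F)F`, which holds all five carbons of the reactant. In this ketene, C3 has two neighbours, the oxygen and C6, and it keeps the oxygen as a doubly bonded atom. C6 keeps its hydrogen and now carries the alkyl chain, which begins at C1 with its two hydrogens. The second methylene group and the difluoromethyl group stand in the chain in their original sequence, and the difluoromethyl group again closes it.

A card of this reaction's class is counted over 56 reactions that we have computed ourselves, each with a path that joins its two ends; each is, as drawn, a Wolff rearrangement; all of them start from a diazoketone in which a primary carbon shifts (Wolff). Energies are electronic energies at ωB97M-V/def2-TZVP//B3LYP-D3(BJ)/def2-SVP in the gas phase; a barrier counts from the minimum at the reactant end of the path. The card's barriers have a median of 34.0 kcal/mol; eight of ten lie between 33.0 kcal/mol and 36.1 kcal/mol. The card's test on itself: each member is left out in turn and given the median of the others; the mean absolute error is 1.0 kcal/mol, and 88% of the estimates lie within two kcal/mol. The card's estimate for this reaction, made without it, comes to 34.0 kcal/mol. The barrier from the calculation itself is 34.9 kcal/mol. Among the card's barriers this one lies inside the span that holds eight of ten. At 0.9 kcal/mol too low, the estimate's miss is about as large as the card's mean error of 1.0 kcal/mol. At the saddle point, C1-C6: between 2.20 Å and 2.24 Å in eight of ten of the card's reactions, 2.22 Å by the card's estimate, 2.21 Å in the calculation; C1-C3: between 1.59 Å and 1.64 Å in eight of ten of the card's reactions, 1.60 Å by the card's estimate, 1.59 Å in the calculation; C6-N8: between 2.11 Å and 2.23 Å in eight of ten of the card's reactions, 2.19 Å by the card's estimate, 2.21 Å in the calculation. Judged by how far the bond changes have come, the transition state is central.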